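The forecaster in this case had the drawn structures, the bonds that change, the level, the medium and the question asked; it had no number of the calculation. The reaction as drawn is `O=C1CC[N+:5](=[CH2:6])[N-:1]1.O=[N+]([O-])[CH:8]=[CH2:4]>>O=C1CC[N:5]2[CH2:6][CH2:4][C@@H:8]([N+](=O)[O-])[N:1]12`. The step drawn here, read from left to right, is a 1,3-dipolar cycloaddition of an azomethine imine to an alkene. Partner A is `[CH2:6]=[N+:5]1CCC(=O)[N-:1]1`, which bears N1, N5 and C6, and partner B is `[CH2:4]=[CH:8][N+](=O)[O-]`, which bears C4 and C8.

Partner A is built on a five-membered ring that holds a carbonyl group. N5 carries the formal positive charge and the methylene carbon C6, and N1 carries the formal negative charge beside the carbonyl carbon. In partner B, C8 bears the nitro group and C4 is the methylene end. The bonds C6-C4 and N1-C8 form, C6-N5 drops to a single bond, and C4-C8 drops to a single bond.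

From these structures the forecaster reasoned that the nitro group should draw density out of the double bond and make C4 the most electrophilic site. It reasoned that partner A would act as the nucleophile and that C6 would reach toward C4. The forecaster argued that the acyl group on N1 would weaken that nitrogen as a nucleophile, so N1-C8 should trail C6-C4. The forecaster expected C6-C4 to be the shorter of the two forming bonds at the transition state. The forecaster judged that the activation of the alkene and the preorganized dipole should keep the barrier low. It expected an early transition state in which both forming bonds would still stand well longer than their final values.

The optimised exo structure has C6-C4 at 2.09 Å at the transition state. The forecast of 2.12 Å for C6-C4 turned out 0.03 Å too long, which counts as a hit. The other forming bond appears as N1-C8 at 2.33 Å. The forecast of 2.52 Å for N1-C8 turned out 0.19 Å too long. For reference, the calculation has C6-C4 at 1.54 Å at the product end of the path and N1-C8 at 1.41 Å.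

The electronic structure of the saddle point comes next, and the charges are IAO charges and the bond orders are of Wiberg's kind, in the IAO basis, at B3LYP-D3(BJ)/def2-SVP. The two forming bonds show a bond order of 0.44 for C6-C4 at the transition state and a bond order of 0.24 for N1-C8. The two bonds drawn double in the partners show a bond order of 1.34 for C6-N5 and a bond order of 1.50 for C4-C8. C6-C4 stands at 44% of its change in bond order, and N1-C8 stands at 23% of its change in bond order. The two forming bonds have made 33% of their change in bond order on average, with a synchronicity of 0.70 at the transition state. The path runs in one stage. The blind forecast that the transition state would be early holds: the saddle point is early.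

Turning to the frontier orbitals, the gap from the HOMO of partner B to the LUMO of partner A at B3LYP-D3(BJ)/def2-SVP, 6.5 eV, is larger than the gap from the HOMO of partner A to the LUMO of partner B at B3LYP-D3(BJ)/def2-SVP, 3.5 eV. Energies enter at this point, and here the level is ωB97M-V/def2-TZVP//B3LYP-D3(BJ)/def2-SVP in the gas phase, energies are told in electronic energy and a barrier is measured from the complex of the two partners, save where something else is named. Each partner pays for its distortion, and the electronic distortion energy of partner B at B3LYP-D3(BJ)/def2-SVP in the gas phase, 8.4 kcal/mol, is smaller than that of partner A, 11.1 kcal/mol. Against that cost stands an electronic interaction energy of -19.5 kcal/mol between the two distorted partners at the transition state at B3LYP-D3(BJ)/def2-SVP in the gas phase. Across the step the calculation arrives at a reaction energy of -35.6 kcal/mol in electronic energy between the minima at the two ends of the path at ωB97M-V/def2-TZVP//B3LYP-D3(BJ)/def2-SVP in the gas phase.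

What remains is the height of the saddle point. Keeping the structures of the saddle point and of the minima on both sides as B3LYP-D3(BJ)/def2-SVP gave them, the barrier in electronic energy above the complex of the two partners in the gas phase is 13.0 kcal/mol at B3LYP-D3(BJ)/def2-SVP, 13.7 kcal/mol at B3LYP/6-31G(d), 14.7 kcal/mol at M06-2X/6-31G(d), 17.1 kcal/mol at M06-2X/def2-TZVP and 16.4 kcal/mol at ωB97M-V/def2-TZVP. The blind forecast of 9.0 kcal/mol for the barrier in electronic energy above the complex of the two partners at ωB97M-V/def2-TZVP//B3LYP-D3(BJ)/def2-SVP in the gas phase turned out 7.4 kcal/mol too low.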